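Let us start at the reactant end of the path, where every bond still stands as drawn on the left of this reaction: `C[N+:3](=[CH2:7])[N-:5]C(=O)C(F)(F)F.N#CC[CH:8]=[CH2:2]>>C[N:3]1[CH2:7][C@@H:8](CC#N)[CH2:2][N:5]1C(=O)C(F)(F)F`. The step drawn here, read from left to right, is a 1,3-dipolar cycloaddition of an azomethine imine to an alkene.

Take the left-hand molecule, the dipole, and read it atom by atom with me. N3 carries a methyl group and the formal positive charge, and a double bond joins it to the methylene carbon C7. N5, bonded to N3, carries the formal negative charge and the trifluoroacetyl group. You therefore have a chain of three atoms, C7, N3 and N5, with N3 in the middle. Now the alkene: C8 bears the cyanomethyl group, and C2 is its bare methylene end.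

Compare the two sides of the arrow. C7-C8 forms. N5-C2 forms. Those are the two new bonds. C7-N3 drops to a single bond. C8-C2 drops to a single bond. The drawn product has a ring of five atoms, with its two nitrogens side by side, and its formal charges are gone. Walk round that ring yourself: N3, C7, C8, C2, N5, and back to N3. N3 still carries the methyl group, N5 the trifluoroacetyl group and C8 the cyanomethyl group. This calculation has an endo transition state.

You need two conventions for the numbers to come. First, here the level is B3LYP-D3(BJ)/def2-SVP in the gas phase, energies are told in electronic energy and a barrier is measured from the complex of the two partners, save where something else is named. Second, by bond order is meant the Wiberg bond order in the IAO basis, by charge the IAO charge.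

You have two gaps to watch now, C7 to C8 and N5 to C2. Where on the path does the transition state lie? The transition state comes at 46% of the stretch of the path in which the bonds change. Look at those two gaps at that point: 46% of the way along the stretch of the path in which the bonds change, the electronic energy at B3LYP-D3(BJ)/def2-SVP in the gas phase lies 10.4 kcal/mol above the complex of the two partners; C7-C8 measures 2.21 Å (bond order 0.37), N5-C2 measures 2.21 Å (0.31).

How high is the climb to it? The calculation gives a barrier of 10.4 kcal/mol above the complex of the two partners, in electronic energy at B3LYP-D3(BJ)/def2-SVP in the gas phase. Beside it stands a barrier of 14.8 kcal/mol above the complex of the two partners, in electronic energy at ωB97M-V/def2-TZVP//B3LYP-D3(BJ)/def2-SVP in the gas phase.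

How far has the change in bond order come at the transition state? At the transition state the two forming bonds stand, on average, at 34% of their change in bond order; under 40% counts as early and over 60% as late, so it is early; the per cent of the stretch measures something else, the place on the way. The path has a single stage.

Now move on along the path and keep your eye on C7-C8 and N5-C2: 99% of the way along the stretch of the path in which the bonds change, the electronic energy at B3LYP-D3(BJ)/def2-SVP in the gas phase lies 23.7 kcal/mol below the complex of the two partners; C7-C8 measures 1.58 Å (bond order 0.96), N5-C2 measures 1.64 Å (0.88).

From the point at 99% of that stretch the energy has 11.4 kcal/mol yet to fall to the minimum at the product end of the path. For the whole step, the calculation gives a reaction energy that comes to -35.1 kcal/mol between the minima at the two ends of the path, in electronic energy at B3LYP-D3(BJ)/def2-SVP in the gas phase.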